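`C[O:2][C:4][CH3:5]`

H5-C4 must form and H5-C5 must break: that much the drawing demands, and nothing beyond it is granted here. Look at the structures themselves: `C[O:2][C:4][CH3:5]>>C[O:2][CH:4]=[CH2:5]`. As drawn, from left to right, this step is a 1,2-shift of hydrogen in a singlet carbene.

On the left C4 has two neighbours, O2 and C5, and carries no hydrogen. C5 carries three hydrogens, H5 among them, and O2 carries a methyl group besides C4. On the right C4 holds the former H5, C5 keeps the other two hydrogens, and C5-C4 rises to a double bond. O2 stays attached to C4 in both drawings. The methyl group on O2 is drawn alike on both sides, and no bond to it is in question. H5 is the one atom that changes its partner, and C5 and C4 are directly bonded on both sides. Where H5 stands along the way, and at what cost, takes a calculation.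

Before any number is believed, its terms need stating. What follows is electronic energy at B3LYP-D3(BJ)/def2-SVP in the gas phase wherever nothing else is named, with each barrier counted from the minimum at the reactant end of the path, and by bond order is meant the Wiberg bond order in the IAO basis.

Take H5 near the start of the stretch: how close is it to C4, and how firmly is it held by C5? At 5% of the stretch of the path in which the bonds change the electronic energy at B3LYP-D3(BJ)/def2-SVP in the gas phase is 5.0 kcal/mol above the minimum at the reactant end of the path, with H5-C4 at 1.79 Å (bond order 0.08), H5-C5 at 1.13 Å (0.86). The atom to watch stays H5, between C5 and C4. The path has a single stage.

Where on that stretch does the transition state lie? The transition state lies at 54% of the stretch of the path in which the bonds change, and judged by how far the bond changes have come, the transition state is central.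

How high does it stand? The climb comes out as a barrier of 22.1 kcal/mol in electronic energy above the minimum at the reactant end of the path at B3LYP-D3(BJ)/def2-SVP in the gas phase. Beside it stands a barrier of 23.2 kcal/mol in electronic energy above the minimum at the reactant end of the path at ωB97M-V/def2-TZVP//B3LYP-D3(BJ)/def2-SVP in the gas phase.

A sceptic asks the same of the other side: C4 has to hold H5 and C5 has to let it go. Which of the two carbons, C4 or C5, has H5 near the far end of the stretch, and how firmly? At 98% of the stretch of the path in which the bonds change the electronic energy at B3LYP-D3(BJ)/def2-SVP in the gas phase is 7.9 kcal/mol below the minimum at the reactant end of the path, with H5-C4 at 1.14 Å (bond order 0.88), H5-C5 at 1.75 Å (0.05).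

The point at 98% of that stretch is not the path's end: its energy stands 42.1 kcal/mol above the minimum at the product end of the path. The step carries a -50.0 kcal/mol reaction energy in electronic energy between the minima at the two ends of the path at B3LYP-D3(BJ)/def2-SVP in the gas phase.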